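The diene `Cl[C:7]1=[CH:4]C[CH:8]=[CH:2]1` is a five-membered ring whose chlorine stands on C7, next to the terminus C4. The other terminus, C8, has C2 as its neighbour, and a methylene group joins C4 and C8. The partner `[CH2:6]=[CH:5]C=O` bears a formyl group on C5, while C6 is an unsubstituted methylene end.

Which bonds must change? C4-C6 forms and C8-C5 forms. C7-C2 rises to a double bond. C4-C7, C2-C8 and C6-C5 each drop to a single bond. The reacting atoms make a ring of six at the transition state, which is endo with the enal s-cis, and the product is `O=C[C@H]1C[C@@H]2C[C@H]1C=C2Cl`.

How high should the climb be? The forecaster reasoned that the formyl group would help the alkene partner along. It thought that chlorine on an inner diene carbon could do no more than hinder the addition slightly. The forecaster expected much energy to be released, since pi bonds would be traded for sigma bonds, and it reasoned that the bicyclic frame would take some of that release back.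

An energy needs its convention: what follows is electronic energy at ωB97M-V/def2-TZVP on geometries from B3LYP-D3(BJ)/def2-SVP in the gas phase wherever nothing else is named, with each barrier counted from the separated molecules. For the saddle point the calculation finds a barrier in electronic energy above the separated molecules at ωB97M-V/def2-TZVP//B3LYP-D3(BJ)/def2-SVP in the gas phase that comes to 12.2 kcal/mol. On that height, the blind forecast of 13.0 kcal/mol for the barrier in electronic energy above the separated molecules at ωB97M-V/def2-TZVP//B3LYP-D3(BJ)/def2-SVP in the gas phase came out 0.8 kcal/mol too high, which counts as a hit.

What of the energy of the whole step? The two sides are linked by a reaction energy of -29.3 kcal/mol in electronic energy between the separate, relaxed molecules of the two sides at ωB97M-V/def2-TZVP//B3LYP-D3(BJ)/def2-SVP in the gas phase. The blind forecast of -32.0 kcal/mol for the reaction energy in electronic energy between the separate, relaxed molecules of the two sides at ωB97M-V/def2-TZVP//B3LYP-D3(BJ)/def2-SVP in the gas phase came out 2.7 kcal/mol too low.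

From where else can the count start? The two partners form a complex ahead of the saddle point, and from there the same saddle point has a barrier in electronic energy above the complex of the two partners at ωB97M-V/def2-TZVP//B3LYP-D3(BJ)/def2-SVP in the gas phase that comes to 14.3 kcal/mol. At the level of the geometries, counted from the complex of the two partners the barrier in electronic energy at B3LYP-D3(BJ)/def2-SVP in the gas phase is 4.7 kcal/mol higher than counted from the separated molecules. The depth of the complex is no sharp number here: in a double-zeta basis close partners borrow each other's basis functions, and that lowers both the complex and the transition state by a few kcal/mol against the separated molecules.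

What do other levels make of the same geometries? Set side by side, on the geometries optimised at B3LYP-D3(BJ)/def2-SVP, the saddle point's and those of the minima on both sides, the barrier in electronic energy above the separated molecules in the gas phase comes to 5.7 kcal/mol at B3LYP-D3(BJ)/def2-SVP, 8.5 kcal/mol at M06-2X/6-31G(d), 11.5 kcal/mol at M06-2X/def2-TZVP, 6.7 kcal/mol at PBE0-D3(BJ)/def2-TZVP and 12.2 kcal/mol at ωB97M-V/def2-TZVP. Against the geometry's own level, going from B3LYP-D3(BJ)/def2-SVP to PBE0-D3(BJ)/def2-TZVP//B3LYP-D3(BJ)/def2-SVP, in electronic energy in the gas phase, raises the barrier, counted from the separated molecules, by 1.1 kcal/mol. With another functional, going from B3LYP-D3(BJ)/def2-SVP to M06-2X/6-31G(d)//B3LYP-D3(BJ)/def2-SVP, in electronic energy in the gas phase, raises the barrier, counted from the separated molecules, by 2.8 kcal/mol. In the triple-zeta basis, going from B3LYP-D3(BJ)/def2-SVP to M06-2X/def2-TZVP//B3LYP-D3(BJ)/def2-SVP, in electronic energy in the gas phase, raises the barrier, counted from the separated molecules, by 5.9 kcal/mol.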